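In `c1(Cl)c2c(n(cn2)C[CH:1]NS(=O)(c2ccccc2)=O)nc(n1)N.C([CH:5]=[CH2:3])(OC)=O>>O(C([CH:5][CH2:3][C@H:1](Cn1c2nc(nc(Cl)c2nc1)N)NS(=O)(=O)c1ccccc1)=O)C`, C1 of the substrate carries the sulfonamide nitrogen, with its phenylsulfonyl group, and a methylene that links it to a ring nitrogen of the purine. The purine also bears a chlorine and an amino group, though neither stands on a reacting atom. In the methyl acrylate, C3 is the bare methylene end of the alkene, and its neighbour C5 carries the ester group. The step is an addition of a carbon radical to an alkene bearing an acceptor group. C1-C3 forms, and C3-C5 becomes a single bond. In the product the unpaired electron stands on C5, right beside the ester group.

The forecaster reasoned that the nitrogen lone pair would make the radical at C1 moderately nucleophilic, and that polar effects would help with the acrylate. It reasoned that a carbon-carbon sigma bond in place of a pi bond should make the step clearly exothermic, and that this would point to an early transition state with a long forming bond. The forecaster argued that weak contacts between the partners might have to be given up at the transition state, and that the tighter arrangement would add free energy to the electronic barrier.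

How far apart are C1 and C3 in the transition state? The optimised structures show C1-C3 of length 2.23 Å at the saddle, against C1-C3 at 1.55 Å at the product end of the path. The blind guess of 2.30 Å for C1-C3 at the transition state proved 0.07 Å too long. The alkene carbons show C3-C5 at 1.33 Å at the reactant end, C3-C5 at 1.36 Å in the transition state and C3-C5 at 1.49 Å at the path's product end.

Now the height of the step. As for the energies, the measure is gas-phase free energy (1 atm, 298 K, low modes treated after Grimme), from the two partners' complex. Coordinates and energies are those of OrbMol v2, which is a neural network potential. The calculation returns a barrier that comes to 10.9 kcal/mol. The blind forecast of 9.0 kcal/mol for the barrier was 1.9 kcal/mol too low. The balance of the step is a reaction energy of -12.4 kcal/mol between the path's two minima. A single conformer and arrangement of the partners was followed, and a lower one may exist. The potential mimics ωB97M-V in def2-TZVPD.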